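The forecaster could see the drawn structures, the bonds that change, and the level and medium of the calculation; it saw no energy, no length and no bond order. The whole step is `[BH3-:4][NH3+:2].COC(OC)/[CH:6]=[N:3]/C>>[BH2:4][NH2:2].COC(OC)[CH2:6][NH:3]C`. As for the names used below, partner A is `[BH3-:4][NH3+:2]`, which bears N2, B4, H4 and H2, and partner B is `C/[N:3]=[CH:6]/C(OC)OC`, which bears N3 and C6. Read off the drawing, four bonds carry the change. H2-N3 forms and H4-C6 forms, while H2-N2 breaks and B4-H4 breaks. One hydrogen leaves boron for the imine carbon, the other leaves the ammonium nitrogen for the imine nitrogen. The carbon C6 bears a dimethoxymethyl group, and N3 bears a methyl group.

The forecaster pictured both transfers passing through one cyclic arrangement of B4, H4, C6, N3, H2 and N2. It reasoned that the polarity of the two hydrogens should suit the two ends of the imine. The forecaster argued that the two oxygen atoms next to C6 would draw electron density out of the imine bond, so that C6 should accept the boron-bound hydrogen readily. The methyl group on N3 was thought to keep that nitrogen basic enough for the other hydrogen. From these points the forecaster concluded that the barrier should be of middling height. The forecaster assumed that the boron-bound hydrogen would move ahead of H2. H2-N2 was therefore expected to be only somewhat stretched at the saddle point, and H2-N3 was expected to be still some way from its final length. Weighing both hydrogens, the forecaster judged that the saddle point should lie about midway between the two sides.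

The geometry of the saddle point comes first. On the reactant side the optimised structure has an H2-N2 distance of 1.04 Å at the reactant end of the path, and the same bond then appears with an H2-N2 distance of 1.23 Å at the transition state. For this breaking bond, the forecast of 1.20 Å for H2-N2 came out 0.03 Å too short, which counts as a hit. The other contact of the same hydrogen is found with an H2-N3 distance of 1.36 Å, against an H2-N3 distance of 1.02 Å at the product end of the path. The blind forecast of 1.50 Å for H2-N3 at the transition state came out 0.14 Å too long, which counts as a hit. The second hydrogen is described by a B4-H4 distance of 1.36 Å and an H4-C6 distance of 1.52 Å.

The next question is what it costs to reach this geometry. Here energies are given in electronic energy at ωB97M-V/def2-TZVP//B3LYP-D3(BJ)/def2-SVP in the gas phase, unless something else is named, and a barrier is counted from the separated molecules. The two partners are first taken apart into their own contributions, and the 26.9 kcal/mol of electronic energy to distort partner A, the 14.0 kcal/mol of electronic energy to distort partner B and the electronic interaction energy of -37.5 kcal/mol between them add up to the barrier of 3.4 kcal/mol in electronic energy above the separated molecules at B3LYP-D3(BJ)/def2-SVP in the gas phase. For the same saddle point the calculation also gives a barrier in electronic energy above the separated molecules at ωB97M-V/def2-TZVP//B3LYP-D3(BJ)/def2-SVP in the gas phase that comes to 12.0 kcal/mol. On the height of the climb, the blind forecast of 22.0 kcal/mol for the barrier in electronic energy above the separated molecules at ωB97M-V/def2-TZVP//B3LYP-D3(BJ)/def2-SVP in the gas phase came out 10.0 kcal/mol too high. The step as a whole ends with a reaction energy of -31.0 kcal/mol in electronic energy between the separate, relaxed molecules of the two sides at ωB97M-V/def2-TZVP//B3LYP-D3(BJ)/def2-SVP in the gas phase.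

What remains is how far the bonds have come at the saddle point. In what follows, by bond order is meant the Wiberg bond order in the IAO basis, by charge the IAO charge, at B3LYP-D3(BJ)/def2-SVP. For the hydrogen that travels between the two nitrogen atoms, H2-N2 has made 37% of its change in bond order at the transition state, and H2-N3 has made 37% of its change in bond order. For the hydrogen that travels from boron to carbon, B4-H4 has made 40% of its change in bond order, and H4-C6 has made 37% of its change in bond order. Over the set, the four forming and breaking bonds have made 38% of their change in bond order on average. The analysis also assigns a synchronicity of 0.98 at the transition state. Regarding the place of the saddle point along the path, the blind forecast that the transition state would be central does not hold: this is an early transition state.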